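`[CH:1]#[CH:5].CC(C)(C)[S:4][OH:8]`

Three bonds have to change here: C1-H8 and C5-S4 have to be made, and O8-H8 has to be broken, as you can read from the reaction as drawn, `[CH:1]#[CH:5].CC(C)(C)[S:4][OH:8]>>CC(C)(C)[S@:4]([CH:5]=[CH2:1])=[O:8]`. As drawn, from left to right, this step is a syn addition of a sulfenic acid to an alkyne over five centres, giving the vinyl sulfoxide. What do you start from? On one side stands the alkyne `[CH:1]#[CH:5]`, where C1 and C5 are joined by a triple bond and each carbon bears one hydrogen. On the other stands the sulfenic acid `CC(C)(C)[S:4][OH:8]`: S4 bears a tert-butyl group and O8, and O8 bears H8. Where does H8 end up? O8-H8 breaks and C1-H8 forms, at one end of the alkyne. What does the other end take? C5-S4 forms at that carbon, in the same step. Now look at what is new in the product, `[CH2:1]=[CH:5][S@:4](=[O:8])C(C)(C)C`. C1 bears two hydrogens and a double bond to C5, C5 bears one hydrogen and S4, and S4 bears O8 through a double bond. In the steps of this class two molecules meet at the saddle point; either barrier is a height above the separated molecules; energies, harmonic frequencies and geometries are from B3LYP-D3(BJ)/def2-SVP, each gas ideal, 1 atm, 298.15 K. Three terms lead from the electronic barrier to the free energy of activation: zero-point energy, thermal enthalpy, and minus the temperature times the entropy, each as a change. This step's barrier is 7.8 kcal/mol in electronic energy and 17.0 kcal/mol in free energy: a correction of +9.2 kcal/mol. By itself the entropy term is +11.2 kcal/mol: two molecules that moved freely are one unit at the saddle point, and that motion is now vibration. Four in five of 338 counted steps of the class show a correction from +9.4 kcal/mol to +12.2 kcal/mol, median +10.7 kcal/mol; this step's correction lies under that range. The class's lesson for a further step: electronic barrier plus 10.7 kcal/mol for the barrier in free energy; a margin of 1.5 kcal/mol covered at least four in five counted steps. Here: 18.5 kcal/mol by the sum, 17.0 kcal/mol by the calculation: 1.5 kcal/mol apart, inside the margin; the margin is the longer of that range's two sides from the median, so a step beyond the end nearer the median can still lie inside it.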